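In `Cl[C:5]1=[CH:3]C[CH:6]=[CH:2]1.C/[N:4]=[CH:9]/C1OCCO1>>C[N:4]1[C@@H:6]2C[C@@H:3]([C:5](Cl)=[CH:2]2)[C@@H:9]1C1OCCO1` two bonds have to be made, C3-C9 and C6-N4, and none is drawn as breaking. In the same step C9-N4, C3-C5 and C2-C6 drop to a single bond, and C5-C2 rises to a double bond. The step drawn here, read from left to right, is a hetero-Diels-Alder reaction of a diene with a heterodienophile. The five-membered ring of `Cl[C:5]1=[CH:3]C[CH:6]=[CH:2]1` carries chlorine on C5, and C3 and C6 are linked through its methylene carbon. In `C/[N:4]=[CH:9]/C1OCCO1`, N4 carries a methyl group and C9 a five-membered ring with two oxygen atoms. The new bonds join C3 to C9 and C6 to N4, so the methylene carbon ends up as a one-atom bridge in the bicyclic product `CN1[C@H]2C=C(Cl)[C@H](C2)[C@@H]1C1OCCO1`. The transition state in the calculation is exo, and its reacting atoms form a ring of six atoms.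

How high is this saddle point, and which number deserves the name barrier? Each number below belongs to the same saddle point; the kind of energy is what changes. Throughout, the level is ωB97M-V/def2-TZVP//B3LYP-D3(BJ)/def2-SVP in the gas phase, the energies are given in electronic energy and a barrier is counted from the separated molecules, unless something else is named. The saddle point carries a 20.2 kcal/mol barrier in electronic energy above the separated molecules at ωB97M-V/def2-TZVP//B3LYP-D3(BJ)/def2-SVP in the gas phase. The zero-point term is the first move away from that bare number: going from electronic energy to electronic energy with zero-point energy at B3LYP-D3(BJ)/def2-SVP in the gas phase raises the barrier, counted from the separated molecules, by 2.4 kcal/mol. Next in line stands a 22.6 kcal/mol barrier in electronic energy with zero-point energy above the separated molecules at ωB97M-V/def2-TZVP//B3LYP-D3(BJ)/def2-SVP in the gas phase. Enthalpy comes after it, with a 21.7 kcal/mol barrier in enthalpy above the separated molecules at ωB97M-V/def2-TZVP//B3LYP-D3(BJ)/def2-SVP in the gas phase. For this kind of energy, going from electronic energy to enthalpy at B3LYP-D3(BJ)/def2-SVP in the gas phase raises the barrier, counted from the separated molecules, by 1.5 kcal/mol.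

The free energy of activation is the difference in free energy between the transition state and the separated reactants in their standard state. The harmonic treatment gives a 37.1 kcal/mol barrier in free energy (harmonic, 1 atm) above the separated molecules at ωB97M-V/def2-TZVP//B3LYP-D3(BJ)/def2-SVP in the gas phase. Beside it stands the shift: going from electronic energy to free energy (harmonic, 1 atm) at B3LYP-D3(BJ)/def2-SVP in the gas phase raises the barrier, counted from the separated molecules, by 16.9 kcal/mol. Two settings remain open within the free energy, the treatment of low modes and the standard state. Handling the low modes differently leads to a 37.2 kcal/mol barrier in free energy (low modes after Grimme, 1 atm) above the separated molecules at ωB97M-V/def2-TZVP//B3LYP-D3(BJ)/def2-SVP in the gas phase. Going from electronic energy to free energy (low modes after Grimme, 1 atm) at B3LYP-D3(BJ)/def2-SVP in the gas phase raises the barrier, counted from the separated molecules, by 17.0 kcal/mol. A change of standard state leads to a 35.2 kcal/mol barrier in free energy (harmonic, 1 M) above the separated molecules at ωB97M-V/def2-TZVP//B3LYP-D3(BJ)/def2-SVP in the gas phase. Going from electronic energy to free energy (harmonic, 1 M) at B3LYP-D3(BJ)/def2-SVP in the gas phase raises the barrier, counted from the separated molecules, by 15.0 kcal/mol. Both changes at once yield a 35.3 kcal/mol barrier in free energy (low modes after Grimme, 1 M) above the separated molecules at ωB97M-V/def2-TZVP//B3LYP-D3(BJ)/def2-SVP in the gas phase. Going from electronic energy to free energy (low modes after Grimme, 1 M) at B3LYP-D3(BJ)/def2-SVP in the gas phase raises the barrier, counted from the separated molecules, by 15.1 kcal/mol.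

Where does the step lead? The path ends with a reaction energy that comes to -15.4 kcal/mol in electronic energy between the minima at the two ends of the path at B3LYP-D3(BJ)/def2-SVP in the gas phase. The step has a reaction energy that comes to -18.3 kcal/mol in electronic energy between the minima at the two ends of the path at ωB97M-V/def2-TZVP//B3LYP-D3(BJ)/def2-SVP in the gas phase.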